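`C[C:7]1(C)[N:4]=[N:8][C:9](CC(F)(F)F)(CC(F)(F)F)[S:5]1`

Do C7-N4 and N8-C9 both have to break in `C[C:7]1(C)[N:4]=[N:8][C:9](CC(F)(F)F)(CC(F)(F)F)[S:5]1>>C[C:7](C)=[S+:5][C-:9](CC(F)(F)F)CC(F)(F)F.[N:4]#[N:8]`, and what takes their place?

The step drawn here, read from left to right, is a loss of dinitrogen from a 2,5-dihydro-1,3,4-thiadiazole to a reactive thiocarbonyl ylide, which goes on to a thiirane in the Barton-Kellogg olefination.

Yes: C7-N4 and N8-C9 are the two bonds that break, and no pair of atoms that stands apart in the reactant is joined on the product side. Let us take the molecules one at a time. The reactant `CC1(C)N=NC(CC(F)(F)F)(CC(F)(F)F)S1` is a five-membered ring with one sulfur atom, two nitrogen atoms and two carbon atoms. In the labelled form, `C[C:7]1(C)[N:4]=[N:8][C:9](CC(F)(F)F)(CC(F)(F)F)[S:5]1`, S5 stands between C7 and C9, and N4 and N8 close the other side of the ring with a double bond between them. C7 carries two methyl groups. C9 carries two methylene groups, each of them bearing a trifluoromethyl group.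

On the product side there are two molecules. One is dinitrogen, `[N:4]#[N:8]`: N4 and N8 leave as a unit, and N4-N8, drawn double in the ring, is drawn triple here. The other is the open-chain ylide `C[C:7](C)=[S+:5][C-:9](CC(F)(F)F)CC(F)(F)F`, in which S5 is the middle atom of the chain C7, S5, C9. C7-S5 rises to a double bond. C7, with N4 gone, has the two methyl groups and S5 as its neighbours. C9, with N8 gone, has its two methylene groups and S5 as its neighbours. The ring of the reactant carries no formal charge. In the ylide, S5 bears a formal positive charge and C9 a formal negative one.

Both levels are run on one set of geometries, from B3LYP-D3(BJ)/def2-SVP; all energies are electronic energies in the gas phase; each reaction energy is taken between the separate, relaxed molecules of the two sides. This step's reaction energy reads 11.5 kcal/mol at B3LYP-D3(BJ)/def2-SVP and -0.1 kcal/mol at B3LYP-D3(BJ)/def2-TZVP; that is a shift of -11.6 kcal/mol; the reaction energy's sign turns between the two levels. In this class, with 31 steps counted, the median shift is -9.8 kcal/mol and eight of ten fall between -10.9 kcal/mol and -8.9 kcal/mol; among those counted, this step lies under that span. On a further step of the class, the reaction energy at B3LYP-D3(BJ)/def2-TZVP is estimated as the one at B3LYP-D3(BJ)/def2-SVP less 9.8 kcal/mol, allowing 1.1 kcal/mol (how far the span above reaches from its median); that margin is on the change of level alone. On this step: 11.5 kcal/mol less 9.8 kcal/mol gives 1.7 kcal/mol; at B3LYP-D3(BJ)/def2-TZVP the calculation gives -0.1 kcal/mol; the difference, 1.8 kcal/mol, is outside the margin.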